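`Clc1ccc([N:3]=[N+:4]=[N-:6])cc1.CO[CH:1]=[CH2:2]`

On the azide, N3 carries the chlorophenyl ring, N4 is the middle nitrogen and N6 is the bare end of the chain. On the alkene, C1 carries the methoxy group and C2 is a plain methylene end. As drawn, the two partners combine like this: `Clc1ccc([N:3]=[N+:4]=[N-:6])cc1.CO[CH:1]=[CH2:2]>>CO[C@H:1]1[N:6]=[N:4][N:3](c2ccc(Cl)cc2)[CH2:2]1`.

The step drawn here, read from left to right, is a 1,3-dipolar cycloaddition of an azide to an alkene.

N3-C2 and N6-C1 are the new bonds, and they close a product ring of five atoms.

The forecaster reasoned that the methoxy group and the chloroaryl group would narrow the frontier-orbital gap and that this should ease the barrier. It expected the climb to pay for the loss of the alkene pi bond and of the azide's pi system. It reasoned that the gas phase would offer no help from solvent. The forecaster argued that the reaction energy would come from trading the carbon-carbon pi bond and the azide's cumulated pi system for two new sigma bonds. It expected a clear release of energy.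

Now the height of the climb. Unless something else is named, an energy here is an electronic energy at ωB97M-V/def2-TZVP on geometries from B3LYP-D3(BJ)/def2-SVP in the gas phase and a barrier is counted from the separated molecules. The calculation gives a barrier of 23.7 kcal/mol at ωB97M-V/def2-TZVP//B3LYP-D3(BJ)/def2-SVP in the gas phase, in electronic energy, above the separated molecules. The blind forecast of 22.0 kcal/mol for the barrier in electronic energy above the separated molecules at ωB97M-V/def2-TZVP//B3LYP-D3(BJ)/def2-SVP in the gas phase lies 1.7 kcal/mol under the calculated value and counts as a hit.

The same saddle point can be quoted in other kinds of energy. Zero-point energy comes next, with a barrier of 24.3 kcal/mol at ωB97M-V/def2-TZVP//B3LYP-D3(BJ)/def2-SVP in the gas phase, in electronic energy with zero-point energy, above the separated molecules. Enthalpy gives a barrier of 24.0 kcal/mol at ωB97M-V/def2-TZVP//B3LYP-D3(BJ)/def2-SVP in the gas phase, in enthalpy, above the separated molecules. The step to free energy brings a barrier of 36.2 kcal/mol at ωB97M-V/def2-TZVP//B3LYP-D3(BJ)/def2-SVP in the gas phase, in free energy (harmonic, 1 atm), above the separated molecules. The low-mode treatment leads to a barrier of 37.2 kcal/mol at ωB97M-V/def2-TZVP//B3LYP-D3(BJ)/def2-SVP in the gas phase, in free energy (low modes after Grimme, 1 atm), above the separated molecules.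

The standard state of a free energy is the reference pressure or concentration at which every species is counted. With the standard state changed, the harmonic treatment stands at a barrier of 34.3 kcal/mol at ωB97M-V/def2-TZVP//B3LYP-D3(BJ)/def2-SVP in the gas phase, in free energy (harmonic, 1 M), above the separated molecules. The low-mode treatment at that same standard state stands at a barrier of 35.3 kcal/mol at ωB97M-V/def2-TZVP//B3LYP-D3(BJ)/def2-SVP in the gas phase, in free energy (low modes after Grimme, 1 M), above the separated molecules.

A chemist can also keep the structures and swap the method. Level after level on the same structures (the saddle point and the minima on both sides, from B3LYP-D3(BJ)/def2-SVP), the barrier in electronic energy above the separated molecules in the gas phase reads 17.3 kcal/mol at B3LYP-D3(BJ)/def2-SVP, 20.9 kcal/mol at B3LYP/6-31G(d), 15.3 kcal/mol at B3LYP-D3(BJ)/6-31G(d), 19.9 kcal/mol at PBE0-D3(BJ)/def2-TZVP and 23.7 kcal/mol at ωB97M-V/def2-TZVP. Each of these can be set against the level that made the geometry. From B3LYP-D3(BJ)/def2-SVP to B3LYP/6-31G(d)//B3LYP-D3(BJ)/def2-SVP the barrier, counted from the separated molecules, rises by 3.6 kcal/mol; both barriers are in electronic energy in the gas phase. Next, from B3LYP-D3(BJ)/def2-SVP to B3LYP-D3(BJ)/6-31G(d)//B3LYP-D3(BJ)/def2-SVP the barrier, counted from the separated molecules, falls by 2.0 kcal/mol; both barriers are in electronic energy in the gas phase. Then, from B3LYP-D3(BJ)/def2-SVP to PBE0-D3(BJ)/def2-TZVP//B3LYP-D3(BJ)/def2-SVP the barrier, counted from the separated molecules, rises by 2.6 kcal/mol; both barriers are in electronic energy in the gas phase.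

The last variation is a continuum solvent around the same step. Two models of one solvent come first. The barrier, counted from the separated molecules, moves by 1.0 kcal/mol on the way from the gas phase into a conductor-like polarizable continuum model of acetonitrile, at B3LYP-D3(BJ)/def2-SVP, in electronic energy: the two values count as about the same. The barrier, counted from the separated molecules, moves by 0.7 kcal/mol on the way from the gas phase into the SMD (solvation model based on density) continuum model of acetonitrile, at B3LYP-D3(BJ)/def2-SVP, in electronic energy: the two values count as about the same. Two models of a second solvent complete the set. The barrier, counted from the separated molecules, moves by 0.6 kcal/mol on the way from the gas phase into a conductor-like polarizable continuum model of toluene, at B3LYP-D3(BJ)/def2-SVP, in electronic energy: the two values count as about the same. The barrier, counted from the separated molecules, falls by 1.1 kcal/mol on the way from the gas phase into the SMD (solvation model based on density) continuum model of toluene, at B3LYP-D3(BJ)/def2-SVP, in electronic energy.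

The path ends at the ring `CO[C@@H]1CN(c2ccc(Cl)cc2)N=N1`. The calculation finds a -26.6 kcal/mol reaction energy at ωB97M-V/def2-TZVP//B3LYP-D3(BJ)/def2-SVP in the gas phase, in electronic energy, between the minima at the two ends of the path. The geometry's own method gives a -21.5 kcal/mol reaction energy at B3LYP-D3(BJ)/def2-SVP in the gas phase, in electronic energy, between the minima at the two ends of the path. A second count yields a -29.2 kcal/mol reaction energy at ωB97M-V/def2-TZVP//B3LYP-D3(BJ)/def2-SVP in the gas phase, in electronic energy, between the separate, relaxed molecules of the two sides. The blind forecast of -26.0 kcal/mol for the reaction energy in electronic energy between the separate, relaxed molecules of the two sides at ωB97M-V/def2-TZVP//B3LYP-D3(BJ)/def2-SVP in the gas phase lies 3.2 kcal/mol over the calculated value.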